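`CO[C:9]([O:4][CH2:5][C:1](OC(F)(F)F)=[CH2:8])=[S:2]>>CO[C:9](=[O:4])[S:2][CH2:8][C:1](OC(F)(F)F)=[CH2:5]`

`CO[C:9]([O:4][CH2:5][C:1](c1ccccc1)=[CH2:8])=[S:2]>>CO[C:9](=[O:4])[S:2][CH2:8][C:1](c1ccccc1)=[CH2:5]`

Read from left to right, both reactions drawn here are of one class: each is a [3,3] rearrangement of an O-allylic thiono compound to the S-allylic thiolo compound, drawn as one step.

The trifluoromethoxy member and the phenyl member share one reacting core. The central carbon C9 carries a methoxy group, a thiono sulfur S2 and the oxygen O4. O4 leads to the methylene carbon C5, C5 is joined to C1, and C1 is double-bonded to the terminal methylene carbon C8. As drawn, the new bond S2-C8 forms and O4-C5 breaks. In the same step, C9-O4 rises to a double bond, C5-C1 rises to a double bond, S2-C9 drops to a single bond and C1-C8 drops to a single bond. The reacting atoms S2, C9, O4, C5, C1 and C8 form a ring of six atoms. The one changed group sits on C1: a trifluoromethoxy group, attached through its oxygen, in the trifluoromethoxy member, and a phenyl ring, attached through a ring carbon, in the phenyl member. C1 itself neither forms nor breaks a bond; it stands next to C5 and C8, the two carbons that do. In each product, C9 bears the methoxy group, a carbonyl oxygen O4 and S2, S2 is bonded to C8, and the carbon-carbon double bond lies between C1 and C5.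

The zero of both barriers is the reactant at its lowest located minimum; the kind of energy and the level stay the same throughout: electronic energy, at B3LYP-D3(BJ)/def2-SVP; both media use one set of geometries, optimised in the gas phase; two barriers that lie 1.0 kcal/mol or less apart count as too close to call.

In the gas phase, the trifluoromethoxy member has a barrier of 28.3 kcal/mol and the phenyl member one of 23.7 kcal/mol; between the two lies a gap of 4.6 kcal/mol, the phenyl member being the lower.

The trifluoromethoxy member comes to a barrier of 26.9 kcal/mol in a conductor-like polarizable continuum model of acetonitrile, the phenyl member to one of 23.1 kcal/mol: the two lie 3.8 kcal/mol apart, and the phenyl member has the lower barrier.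

From the gas phase to the conductor-like model of acetonitrile the trifluoromethoxy member's barrier moves by -1.4 kcal/mol and the phenyl member's by -0.6 kcal/mol; the gap between the two, counted as the phenyl member's barrier less the trifluoromethoxy member's, changes from -4.6 kcal/mol to -3.8 kcal/mol, by 0.8 kcal/mol.

Taking the counted pairs of the class together, 155 pairs of 135 reactions, a single barrier moves by a median of 1.6 kcal/mol, the gap of a pair by a median of 0.5 kcal/mol, signs left aside; eight of ten gaps stay within 1.3 kcal/mol; counted over the 83 pairs whose gap is called in the gas phase: the same order in the conductor-like model of acetonitrile in 57, the other order in none, too close to call in 26; this pair is among those counted.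

For a further pair of this class, the estimate of the gap in the conductor-like model of acetonitrile is the gap in the gas phase, to within 1.3 kcal/mol in eight cases of ten; the barriers themselves move at least twice as far: 1.6 kcal/mol in the median against 0.5 kcal/mol; none of these numbers says how accurate the continuum model is.

Here the gap moves by 0.8 kcal/mol, which is within the allowance of 1.3 kcal/mol; the phenyl member has the lower barrier in the gas phase and in the conductor-like model of acetonitrile alike: the order holds.

How often such an estimate holds was counted on some computed cases of the class; for further cases it may hold less often.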